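Bonds to make, starting from `C1C[N+:4]([O-:9])=[CH:3]C1` and `C/[CH:2]=[CH:1]/[N+](=O)[O-]`: C3 and O9 of the nitrone each need a new bond to an alkene carbon, C1 or C2. C3-N4 drops to a single bond, C1-C2 drops to a single bond, and no bond breaks as drawn. C2 carries the methyl group and C1 the nitro group. N4 and C3 belong to a five-membered ring, with three methylene carbons completing it.

The fork is in the pairing. One way, the new bonds are O9-C1 and C3-C2, as in `C1C[N+:4]([O-:9])=[CH:3]C1.C/[CH:2]=[CH:1]/[N+](=O)[O-]>>C[C@H:2]1[C@H:3]2CCC[N:4]2[O:9][C@@H:1]1[N+](=O)[O-]`. The other way, the new bonds are O9-C2 and C3-C1, as in `C1C[N+:4]([O-:9])=[CH:3]C1.C/[CH:2]=[CH:1]/[N+](=O)[O-]>>C[C@H:2]1[O:9][N:4]2CCC[C@H:3]2[C@@H:1]1[N+](=O)[O-]`. Each pairing comes in an exo and an endo form, named by the nitro group. That makes four paths: the exo and endo nitro-bearing carbon at oxygen paths, and the exo and endo nitro-bearing carbon at carbon paths. In all four, the reacting atoms form a ring of five atoms at the transition state.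

Open questions for myself: which pairing has the smaller barrier? Within a pairing, does exo or endo have the smaller one? At each transition state, how far have the two new bonds come, and which has come further?

A note for later: bond orders are Wiberg bond orders in the IAO basis, at B3LYP-D3(BJ)/def2-SVP.

On the exo nitro-bearing carbon at oxygen path, the transition state has 1.98 Å for C3-C2 and 2.15 Å for O9-C1 at the transition state of the exo nitro-bearing carbon at oxygen path. Alongside that comes a synchronicity of 0.72 at the transition state of the exo nitro-bearing carbon at oxygen path, and on average the two forming bonds stand at 40% of their change in bond order at the transition state of the exo nitro-bearing carbon at oxygen path.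

Same new bonds, other name: the endo nitro-bearing carbon at oxygen path has 1.98 Å for C3-C2 and 2.22 Å for O9-C1 at the transition state of the endo nitro-bearing carbon at oxygen path. It shows a synchronicity of 0.65 at the transition state of the endo nitro-bearing carbon at oxygen path, and on average the two forming bonds stand at 38% of their change in bond order at the transition state of the endo nitro-bearing carbon at oxygen path.

Now the other pairing, where O9-C2 and C3-C1 are the new bonds. The exo nitro-bearing carbon at carbon path has 2.26 Å for C3-C1 and 1.87 Å for O9-C2 at the transition state of the exo nitro-bearing carbon at carbon path. It shows a synchronicity of 0.78 at the transition state of the exo nitro-bearing carbon at carbon path, and on average the two forming bonds stand at 42% of their change in bond order at the transition state of the exo nitro-bearing carbon at carbon path.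

Then the endo nitro-bearing carbon at carbon path, with 2.28 Å for C3-C1 and 1.81 Å for O9-C2 at the transition state of the endo nitro-bearing carbon at carbon path. It shows a synchronicity of 0.73 at the transition state of the endo nitro-bearing carbon at carbon path, and on average the two forming bonds stand at 44% of their change in bond order at the transition state of the endo nitro-bearing carbon at carbon path.

With the geometries in hand, energies come next: here the level is ωB97M-V/def2-TZVP//B3LYP-D3(BJ)/def2-SVP in the gas phase, energies are told in electronic energy and a barrier is measured from the separated molecules, save where something else is named. The calculation lines up the four paths in rising order of the barrier in electronic energy above the separated molecules at ωB97M-V/def2-TZVP//B3LYP-D3(BJ)/def2-SVP in the gas phase: the endo nitro-bearing carbon at carbon path, 0.5 kcal/mol; the exo nitro-bearing carbon at carbon path, 4.4 kcal/mol; the endo nitro-bearing carbon at oxygen path, 8.4 kcal/mol; the exo nitro-bearing carbon at oxygen path, 10.3 kcal/mol.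

The endo nitro-bearing carbon at carbon path is favoured over the exo nitro-bearing carbon at carbon path, of the paths computed. For that pair, the barrier in electronic energy above the separated molecules at ωB97M-V/def2-TZVP//B3LYP-D3(BJ)/def2-SVP in the gas phase of the exo nitro-bearing carbon at carbon path lies 3.9 kcal/mol above that of the endo nitro-bearing carbon at carbon path. Across the pairings, the barrier in electronic energy above the separated molecules at ωB97M-V/def2-TZVP//B3LYP-D3(BJ)/def2-SVP in the gas phase of the endo nitro-bearing carbon at oxygen path lies 7.9 kcal/mol above that of the endo nitro-bearing carbon at carbon path. Likewise, the barrier in electronic energy above the separated molecules at ωB97M-V/def2-TZVP//B3LYP-D3(BJ)/def2-SVP in the gas phase of the exo nitro-bearing carbon at oxygen path lies 9.8 kcal/mol above that of the endo nitro-bearing carbon at carbon path.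

Back to the transition states themselves. Which new bond has come further in the oxygen pairing? At the transition state of the exo nitro-bearing carbon at oxygen path, O9-C1 is less advanced than C3-C2, and at the transition state of the endo nitro-bearing carbon at oxygen path, O9-C1 is less advanced than C3-C2. In the other pairing, at the transition state of the endo nitro-bearing carbon at carbon path, O9-C2 is further along than C3-C1.

Where on the way to the product does each transition state stand? The transition state of the exo nitro-bearing carbon at oxygen path is central, and the transition state of the endo nitro-bearing carbon at oxygen path is early. For the other pairing, the transition state of the exo nitro-bearing carbon at carbon path is central, and the transition state of the endo nitro-bearing carbon at carbon path is central.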